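Start with the groups on the reacting atoms. The step as drawn is `C[C-:7](C)[N+:6]#[C:3]C1CC1.N#CC[N:9]=[CH2:5]>>C[C:7]1(C)[N:6]=[C:3](C2CC2)[CH2:5][N:9]1CC#N`. Partner A is `C[C-:7](C)[N+:6]#[C:3]C1CC1`, which bears C3, N6 and C7, and partner B is `[CH2:5]=[N:9]CC#N`, which bears C5 and N9. C7 carries two methyl groups and the formal negative charge. N6 carries the formal positive charge and a triple bond to C3, and C3 bears a cyclopropyl group. In partner B, C5 is a plain methylene end, double-bonded to N9, and N9 carries a methylene group with the cyano group on it.

As drawn, from left to right, this step is a 1,3-dipolar cycloaddition of a nitrile ylide to an imine.

Two bonds form: C3-C5 and C7-N9. C5-N9 drops to a single bond, and C3-N6 drops to a double bond. Do the two new bonds come on at one pace, or does one run ahead? Which partner hands charge to the other? And how high is the climb?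

Take the geometry of the saddle point, which has a single imaginary frequency of 147i cm-1. The optimised structure has lengths of 2.26 Å for C3-C5 and 2.69 Å for C7-N9 at the transition state. The finished ring has C3-C5 measuring 1.52 Å at the product end of the path and C7-N9 measuring 1.50 Å.

How far has each bond come? Bond orders are Wiberg bond orders in the IAO basis and charges are IAO charges, at B3LYP-D3(BJ)/def2-SVP. C3-C5 stands at 29% of its change in bond order at the transition state, and C7-N9 stands at 12% of its change in bond order. At the transition state, C7-N9 is less advanced than C3-C5. For two of the bonds already present, the saddle point has a bond order of 1.68 for C5-N9 at the transition state and a bond order of 1.53 for C7-N6. Where does that place it on the path? The two forming bonds have made 21% of their change in bond order on average, and the saddle point is early.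

Now the flow of charge. Partner A has given up 0.24 e of charge at the transition state, and partner B has taken up 0.24 e of charge at the transition state. And the orbital gaps between the partners? The gap from the HOMO of partner B to the LUMO of partner A at B3LYP-D3(BJ)/def2-SVP, 7.9 eV, is larger than the gap from the HOMO of partner A to the LUMO of partner B at B3LYP-D3(BJ)/def2-SVP, 4.0 eV.

That leaves the energy. Here the level is ωB97M-V/def2-TZVP//B3LYP-D3(BJ)/def2-SVP in the gas phase, energies are told in electronic energy and a barrier is measured from the separated molecules, save where something else is named. The calculation gives a barrier of -2.6 kcal/mol at ωB97M-V/def2-TZVP//B3LYP-D3(BJ)/def2-SVP in the gas phase, in electronic energy, above the separated molecules. The same saddle point also has a barrier of 4.0 kcal/mol at ωB97M-V/def2-TZVP//B3LYP-D3(BJ)/def2-SVP in the gas phase, in electronic energy, above the complex of the two partners.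

Counted from the separated molecules this barrier is negative: the two first bind to a complex 6.6 kcal/mol below them, and the saddle point still lies below where they started.

Where does the step end? The ring closes with a -70.6 kcal/mol reaction energy at ωB97M-V/def2-TZVP//B3LYP-D3(BJ)/def2-SVP in the gas phase, in electronic energy, between the separate, relaxed molecules of the two sides.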